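`FC(F)[C:11](=[CH:2]/[CH:7]=[CH2:1])/[CH:4]=[CH:6]\[CH3:5]`

H5-C1 has to be made and H5-C5 has to be broken in this reaction: `FC(F)[C:11](=[CH:2]/[CH:7]=[CH2:1])/[CH:4]=[CH:6]\[CH3:5]>>FC(F)[C:11](/[CH:2]=[CH:7]\[CH3:1])=[CH:4]/[CH:6]=[CH2:5]`. The step drawn here, read from left to right, is a [1,7]-sigmatropic hydrogen shift. The reactant is an open-chain conjugated triene. Its seven chain carbons run C1, C7, C2, C11, C4, C6, C5, and its three double bonds are C7-C1, C11-C2 and C6-C4, each parted from the next by one single bond. C1 is a methylene end and bears two hydrogens. C5, at the other end of the chain, is a methyl group and bears H5 and two other hydrogens. C7, C2, C4 and C6 each bear one hydrogen. C11, the middle carbon of the chain, bears no hydrogen and carries the one substituent, a difluoromethyl group. The carbon of that group holds one hydrogen and two fluorines, and no bond to it or on it changes. The molecule has no ring and no formal charge.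

H5-C5 breaks and H5-C1 forms, and all six carbon-carbon bonds of the chain change order in the same step. C7-C1 drops to a single bond, C2-C7 rises to a double bond, C11-C2 drops to a single bond, C4-C11 rises to a double bond, C6-C4 drops to a single bond, and C5-C6 rises to a double bond. What is new in the product is a methyl group at C1, now bearing the former H5, and a methylene end at C5. Read along the chain, the drawn product `C=C/C=C(\C=C/C)C(F)F` is the same compound as the reactant `C=C/C=C(\C=C/C)C(F)F`, with the labels running the other way.

In this class one molecule passes through the saddle point; level, geometries and harmonic frequencies: B3LYP-D3(BJ)/def2-SVP, gas phase; both barriers count from the reactant at its lowest located minimum. The energy that vibrations keep at absolute zero, the zero-point energy, differs between starting point and saddle point: that difference is added. A correction of -2.3 kcal/mol leads from 21.0 kcal/mol in electronic energy to 18.7 kcal/mol with zero-point energy. In the 333 reactions counted for this class the median correction is -2.6 kcal/mol, four in five from -3.0 kcal/mol to -2.2 kcal/mol. Taking 2.6 kcal/mol off the electronic barrier of each of these reactions gave the one with zero-point energy to within 0.4 kcal/mol in at least four cases in five: the margin to keep. Here: 21.0 kcal/mol less 2.6 kcal/mol leaves 18.4 kcal/mol, against 18.7 kcal/mol computed: 0.3 kcal/mol apart, inside the margin. With the geometries unchanged, a better level, ωB97M-V/def2-TZVP, gives this step an electronic barrier of 28.5 kcal/mol.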